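`o1[cH:8][cH:4][cH:9][cH:5]1.C[C:6](C=O)=[CH2:2]>>C[C@@:6]1(C=O)[C@H:5]2O[C@H:8]([CH:4]=[CH:9]2)[CH2:2]1`

`o1[cH:8][cH:4][cH:9][cH:5]1.CS(=O)(=O)[C:6](C)=[CH2:2]>>CS(=O)(=O)[C@:6]1(C)[C@H:5]2O[C@H:8]([CH:4]=[CH:9]2)[CH2:2]1`

One class holds both reactions shown: taken from left to right as drawn, either one is a Diels-Alder reaction.

The single change between the two reactions is the group on C6: a formyl group in the formyl member, a methylsulfonyl group in the methylsulfonyl member. On the left-hand side of both stand two molecules. One is furan, a five-membered ring of one oxygen and the four carbons C8, C4, C9 and C5, with C8 and C5 bonded to the oxygen. The other is an alkene with the double bond C2-C6, where C2 is a methylene end and C6 bears a methyl group and the varied group. On the right-hand side of each stands one bicyclic molecule: a six-membered carbon ring of C2, C6, C5, C9, C4 and C8, with the oxygen bridging C5 and C8. Two bonds are new there: C8-C2 forms and C5-C6 forms. C8-C4 drops to a single bond, C9-C5 drops to a single bond, C2-C6 drops to a single bond, and C4-C9 rises to a double bond. The varied group sits directly on C6, an atom whose bonds change, on both sides: attached through carbon in the formyl member and through sulfur in the methylsulfonyl member. On the left-hand side C6 is an alkene carbon; on the right-hand side it is a ring carbon bonded to C2 and C5.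

For both members the reaction energy is taken between the separate, relaxed molecules of the two sides, right-hand side less left-hand side; a difference of 1.0 kcal/mol or less is too close to call; above that, the lower reaction energy is the more negative or less positive one; neither the kind of energy nor the medium changes: each number is an electronic reaction energy in the gas phase; the four numbers rest on the structures optimised at B3LYP-D3(BJ)/def2-SVP.

Taken at B3LYP-D3(BJ)/def2-SVP, the reaction energy is -4.4 kcal/mol in the formyl member's case and -12.6 kcal/mol in the methylsulfonyl member's; the difference comes to 8.2 kcal/mol, and the lower value belongs to the methylsulfonyl member.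

The reaction energies at B3LYP-D3(BJ)/def2-TZVP are 0.4 kcal/mol (the formyl member) and -5.1 kcal/mol (the methylsulfonyl member); the methylsulfonyl member's reaction energy is the lower of the two, by 5.5 kcal/mol.

Run the methylsulfonyl member's reaction forwards and the formyl member's backwards, on paper: the energy of that exchange is the methylsulfonyl member's reaction energy less the formyl member's.

On going from B3LYP-D3(BJ)/def2-SVP to B3LYP-D3(BJ)/def2-TZVP the reaction energy of the formyl member shifts by +4.8 kcal/mol, the one of the methylsulfonyl member by +7.5 kcal/mol; with its sign, the difference is -8.2 kcal/mol before and -5.5 kcal/mol after the change, 2.7 kcal/mol apart.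

For this class the count runs over 3,580 pairs, which draw on 3,825 reactions: signs aside, the median is 7.7 kcal/mol for a reaction energy's shift and 0.4 kcal/mol for a difference's change, and 0.9 kcal/mol bounds the change in eight pairs out of ten; ranking is possible at B3LYP-D3(BJ)/def2-SVP for 2,304 pairs: at B3LYP-D3(BJ)/def2-TZVP the ranking comes out the same in 2,049, opposite in 27, too close to call in 228; that count includes this pair.

On a further pair from this class, the difference at B3LYP-D3(BJ)/def2-SVP is kept as the estimate at B3LYP-D3(BJ)/def2-TZVP, with 0.9 kcal/mol either way covering eight cases out of ten; the lower member stays the lower in 2,049 of 2,304 pairs that can be ranked; for a single reaction energy the median shift is 7.7 kcal/mol, two times the difference's 0.4 kcal/mol or more; agreement between the two settings is counted; the accuracy of either level is a separate matter.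

In this pair the difference changes by 2.7 kcal/mol, outside the rule's 0.9 kcal/mol; and the methylsulfonyl member keeps the lower reaction energy from B3LYP-D3(BJ)/def2-SVP to B3LYP-D3(BJ)/def2-TZVP.

How often such an estimate holds was counted on some computed cases of the class; for further cases it may hold less often.

With the geometries unchanged, a better level, ωB97M-V/def2-TZVP, gives reaction energies of -9.4 kcal/mol for the formyl member and -14.1 kcal/mol for the methylsulfonyl member. In electronic energy the step for the formyl member is therefore downhill, not uphill.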